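In `CC(C)[C:7](=[O:4])[CH:8]=[C:3]=[O:6]` an isopropyl group sits on the carbonyl carbon C7, whose oxygen is O4; next to C7 stands C8, which carries one hydrogen and is double-bonded to C3, and C3 is in turn double-bonded to O6 and carries no hydrogen. In `C[C:5]#[CH:1]` a methyl group sits on the alkyne carbon C5, and the other alkyne carbon, C1, carries one hydrogen. Neither molecule holds a ring. The two combine to `CC(C)[c:7]1[o:4][c:5](C)[cH:1][c:3](=[O:6])[cH:8]1`. The step drawn here, read from left to right, is a [4+2] cycloaddition of an alpha-oxoketene with an alkyne to a 4H-pyran-4-one.

The oxoketene offers the chain O4, C7, C8, C3, with O4 and C3 as its two ends, and the alkyne offers C5 and C1. Two bonds form. O4-C5 joins the carbonyl oxygen to the alkyne carbon that bears the methyl group, and C3-C1 joins the ketene carbon to the alkyne carbon that bears the hydrogen. Within the chain, O4-C7 drops to a single bond and C8-C3 drops to a single bond, while C7-C8, a single bond in the oxoketene, rises to a double bond. C5-C1 is a triple bond in the alkyne and a double bond in the product. No atom leaves, and no bond to hydrogen is touched. The new ring has six members and holds O4 as its one oxygen; the isopropyl group on C7 and the methyl group on C5 stand on the two ring carbons bonded to O4, and O6 stands outside the ring as the carbonyl oxygen on C3.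

Counted from the separated molecules: electronic energies, gas phase, geometries from B3LYP-D3(BJ)/def2-SVP throughout. This step's barrier reads 18.3 kcal/mol at B3LYP/def2-SVP and 13.1 kcal/mol at B3LYP-D3(BJ)/def2-SVP, a move by -5.2 kcal/mol. Over 127 steps of the class, computed alike, that change has a median of -6.0 kcal/mol; its middle eight tenths run from -6.9 kcal/mol to -5.2 kcal/mol: this step lies at the upper edge of that span. Add the class's median to a barrier at B3LYP/def2-SVP: in eight of ten or more of these steps the sum lay within 0.9 kcal/mol of the barrier at B3LYP-D3(BJ)/def2-SVP; on a next step of the class allow for as much. On this step itself 18.3 kcal/mol with the median added gives 12.3 kcal/mol, 0.8 kcal/mol from the 13.1 kcal/mol at B3LYP-D3(BJ)/def2-SVP: within that allowance; without the median added the miss is 5.2 kcal/mol; this step is itself among the 127 steps counted. B3LYP-D3(BJ)/def2-SVP puts this step's barrier too low: on the same geometries ωB97M-V/def2-TZVP gives 20.4 kcal/mol.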